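`C[C:4]1=[C:2](O)[C:8](N)=[N:3]C1`

Student: If I swap the methyl group on C2 for a hydroxy group, what does that do to this ring closure?

What does a single group on C2 do to the height of the barrier, to the charges on the two atoms that join, and to the place where the step ends? Begin with the structures. The hydroxy member starts from `C[C:4]1=[C:2](O)[C:8](N)=[N:3]C1` and the methyl member from `C[C:4]1=[C:2](C)[C:8](N)=[N:3]C1`. Everything apart from the group on C2 is the same in both. The whole step, written for the hydroxy member, is `C[C:4]1=[C:2](O)[C:8](N)=[N:3]C1>>C[C:4]12C[N:3]1[C:8](N)=[C:2]2O`.

Read off what has to happen. C4-N3 forms. C4 and N3 are both bonded to the ring methylene carbon, and the new bond closes a three-membered ring inside the old ring. C2-C4 drops to a single bond, C2-C8 rises to a double bond, and C8-N3 drops to a single bond. The varied group therefore sits on an atom whose two ring bonds both change order, and this atom is the direct neighbour of C4, one end of the new bond.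

Now the barrier. As a convention, barriers are counted from the minimum at the reactant end of the path; unless something else is named they are given in electronic energy, in the gas phase, at ωB97M-V/def2-TZVP//B3LYP-D3(BJ)/def2-SVP. According to the calculation, from the methyl member to the hydroxy member the barrier in electronic energy above the minimum at the reactant end of the path at ωB97M-V/def2-TZVP//B3LYP-D3(BJ)/def2-SVP in the gas phase goes up by 2.5 kcal/mol, from 77.6 kcal/mol to 80.1 kcal/mol.

Next, look at the two transition states side by side. On the position along the path, the transition state is central in both members. For the charges a definition is needed: by bond order is meant the Wiberg bond order in the IAO basis, by charge the IAO charge, at B3LYP-D3(BJ)/def2-SVP. C4 is the atom next to the varied group, and it is the place to ask about at the start. There the charge on C4 at the transition state of the methyl member, 0.22 e, and that at the transition state of the hydroxy member, 0.20 e, are about the same. N3 is the other end of the new bond, and it lies across the ring from C2. At this atom the charge on N3 at the transition state of the methyl member, -0.48 e, is more negative than that at the transition state of the hydroxy member, -0.44 e.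

Where does the step end in each case? The products are `CC12CN1C(N)=C2O` and `CC1=C(N)N2C[C@@]12C`, and between the end points of the path the reaction energy in electronic energy between the minima at the two ends of the path at ωB97M-V/def2-TZVP//B3LYP-D3(BJ)/def2-SVP in the gas phase for the hydroxy member, 60.8 kcal/mol, is higher than that for the methyl member, 57.0 kcal/mol.

How do the barriers look at the level of the geometries themselves? The hydroxy member has an 83.1 kcal/mol barrier in electronic energy above the minimum at the reactant end of the path at B3LYP-D3(BJ)/def2-SVP in the gas phase for the hydroxy member. The methyl member has a 77.9 kcal/mol barrier in electronic energy above the minimum at the reactant end of the path at B3LYP-D3(BJ)/def2-SVP in the gas phase for the methyl member.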